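Question: for the step `COC(=O)C[C:1]1=[C:2](OC)[C@H:7]2CC[C@@H:8]1[C:4]2=[O:3]>>COC(=O)C[C:1]1=[CH:8]CC[CH:7]=[C:2]1OC.[C-:4]#[O+:3]`, which bonds change, what does the transition state look like, and how high is the barrier?

C7-C4 and C8-C4 break, and these are the two bonds that hold the carbonyl carbon C4 as a one-atom bridge between C7 and C8. No new bond forms between atoms that were apart: C4 leaves with O3 as carbon monoxide, and C4-O3 rises to a triple bond. In the ring that stays behind, C2-C1 drops to a single bond, while C7-C2 and C1-C8 rise to double bonds. The product is a six-membered ring with two double bonds.

The step drawn here, read from left to right, is a cheletropic loss of carbon monoxide from a cyclic ketone to a diene.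

The neighbours of the two breaking bonds differ. C7 is bonded to C2, which bears the methoxy group, and C8 is bonded to C1, which bears a methylene linked to the ester group. To follow the changes, by bond order is meant the Wiberg bond order in the IAO basis, by charge the IAO charge, at B3LYP-D3(BJ)/def2-SVP. Do the two bonds to C4 stretch evenly, and how far has each come at the saddle point?

The reactant has C7-C4 at 1.55 Å at the reactant end of the path and C8-C4 at 1.54 Å. The optimised saddle point, with a single imaginary frequency of 499i cm-1, has lengths of 2.12 Å for C7-C4 and 2.04 Å for C8-C4 at the transition state. The bond order of C7-C4 at the transition state, 0.39, and that of C8-C4, 0.43, are about the same. C7-C4 has made 57% of its change in bond order at the transition state, and C8-C4 has made 54% of its change in bond order. C7-C4 and C8-C4 are about equally far along at the transition state.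

What has happened meanwhile to the departing carbonyl and to the ring? The carbonyl unit reaches a bond order of 2.19 for C4-O3 at the transition state, and the charge picture there runs from C4 with a charge of 0.40 e at the reactant end of the path to C4 with a charge of 0.18 e at the transition state. In the ring, the transition state has a bond order of 1.33 for C7-C2, a bond order of 1.35 for C1-C8 and a bond order of 1.31 for C2-C1.

Where does this point lie between reactant and product? The transition state is central, and the path has a single stage.

How high is it, and where does the step end? For the energies, the level is ωB97M-V/def2-TZVP//B3LYP-D3(BJ)/def2-SVP in the gas phase, the energies are given in free energy (harmonic, 1 atm) and a barrier is counted from the reactant at its lowest located minimum, unless something else is named. The calculation gives a barrier that comes to 36.2 kcal/mol in free energy (harmonic, 1 atm) above the reactant at its lowest located minimum at ωB97M-V/def2-TZVP//B3LYP-D3(BJ)/def2-SVP in the gas phase. The step ends at a reaction energy of -8.7 kcal/mol in free energy (harmonic, 1 atm) between the separate, relaxed molecules of the two sides at ωB97M-V/def2-TZVP//B3LYP-D3(BJ)/def2-SVP in the gas phase.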